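What can be said before any energy is known? Only what is drawn. In `N#CC[N:8]=[N+:6]=[N-:4]` the nitrogen N8 carries a cyanomethyl arm, N6 is the central atom of the azide, and N4 is its free end. In `CC(C)(C)[CH:1]=[CH2:5]` the carbon C1 bears a tert-butyl group, while C5 is a plain methylene end. The product `CC(C)(C)[C@H:1]1[N:8](CC#N)[N:6]=[N:4][CH2:5]1` is a five-membered ring. N8-C1 forms and N4-C5 forms, and C1-C5 and N8-N6 each drop to a single bond.

How high would one place the climb from these drawings alone? The forecaster reasoned that an alkyl alkene and an alkyl azide should be sluggish partners. It thought that the cyanomethyl arm would help hardly at all with such an alkene. It expected the tert-butyl group next to that arm to push the climb somewhat upward. For the energy of reaction, the forecaster argued that two new sigma bonds would replace two pi bonds, and it expected a clear release of energy.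

A number means nothing until its convention is fixed. For what comes next, the level is ωB97M-V/def2-TZVP//B3LYP-D3(BJ)/def2-SVP in the gas phase and the energies are given in electronic energy, unless something else is named; a barrier is counted from the separated molecules. Under that convention the saddle point stands at a barrier of 17.9 kcal/mol in electronic energy above the separated molecules at ωB97M-V/def2-TZVP//B3LYP-D3(BJ)/def2-SVP in the gas phase. On this height, the blind forecast of 24.0 kcal/mol for the barrier in electronic energy above the separated molecules at ωB97M-V/def2-TZVP//B3LYP-D3(BJ)/def2-SVP in the gas phase was 6.1 kcal/mol too high. The ring closure itself comes with a -34.6 kcal/mol reaction energy in electronic energy between the separate, relaxed molecules of the two sides at ωB97M-V/def2-TZVP//B3LYP-D3(BJ)/def2-SVP in the gas phase. The blind forecast of -28.0 kcal/mol for the reaction energy in electronic energy between the separate, relaxed molecules of the two sides at ωB97M-V/def2-TZVP//B3LYP-D3(BJ)/def2-SVP in the gas phase was 6.6 kcal/mol too high.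

What happens to the same saddle point when the kind of energy is changed? With the vibrational ground state included, the calculation has a barrier of 19.0 kcal/mol in electronic energy with zero-point energy above the separated molecules at ωB97M-V/def2-TZVP//B3LYP-D3(BJ)/def2-SVP in the gas phase. The next kind yields a barrier of 18.5 kcal/mol in enthalpy above the separated molecules at ωB97M-V/def2-TZVP//B3LYP-D3(BJ)/def2-SVP in the gas phase. Then comes a barrier of 32.1 kcal/mol in free energy (harmonic, 1 atm) above the separated molecules at ωB97M-V/def2-TZVP//B3LYP-D3(BJ)/def2-SVP in the gas phase. How far can soft vibrations be trusted as harmonic? In the treatment after Grimme each vibration's entropy lies between that of a harmonic oscillator and that of a free rotor, the softer the vibration the closer to the rotor, while zero-point energy and enthalpy stay harmonic. Treated that way, the step has a barrier of 32.7 kcal/mol in free energy (low modes after Grimme, 1 atm) above the separated molecules at ωB97M-V/def2-TZVP//B3LYP-D3(BJ)/def2-SVP in the gas phase. Which standard state is meant also has to be asked; with the other one the result is a barrier of 30.8 kcal/mol in free energy (low modes after Grimme, 1 M) above the separated molecules at ωB97M-V/def2-TZVP//B3LYP-D3(BJ)/def2-SVP in the gas phase.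

From where is all this counted? There is a second starting point to ask about. Counting from it leaves a barrier of 21.0 kcal/mol in electronic energy above the complex of the two partners at ωB97M-V/def2-TZVP//B3LYP-D3(BJ)/def2-SVP in the gas phase. As free energy from that same zero, the computed value is a barrier of 23.2 kcal/mol in free energy (low modes after Grimme, 1 M) above the complex of the two partners at ωB97M-V/def2-TZVP//B3LYP-D3(BJ)/def2-SVP in the gas phase.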